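What becomes of these two molecules, bond by bond, when they join?

Start with the groups drawn at the reacting atoms in `C[C:7]([CH:1]=[CH2:6])=[CH2:2].O=C1C=C(Br)C(=O)[CH:5]=[CH:8]1>>C[C:7]1=[CH:1][CH2:6][C@@H:5]2C(=O)C(Br)=CC(=O)[C@@H:8]2[CH2:2]1`. The step drawn here, read from left to right, is a Diels-Alder reaction.

The diene is an open chain of four carbons, C6, C1, C7 and C2, with double bonds C6-C1 and C7-C2. C6 and C2 are methylene ends, C1 carries one hydrogen, and C7 carries a methyl group. The dienophile is a six-membered ring with two carbonyl groups opposite each other and a bromine on one ring carbon. Its reacting carbons, C5 and C8, are joined by a double bond; each carries one hydrogen and is bonded to a carbonyl carbon. The carbon bearing the bromine stands next to the carbonyl carbon bonded to C5.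

The product side holds one molecule with two fused six-membered rings. C6-C5 and C2-C8 are the two new bonds. C1-C7 rises to a double bond, C6-C1 and C7-C2 each drop to a single bond, and C5-C8 drops to a single bond. The new ring runs through C6, C1, C7, C2, C8 and C5, and it shares C5-C8 with the ring that holds the carbonyl groups. C5 and C8 are drawn as stereocentres.

Electronic energies in the gas phase are used throughout; a reaction energy is the difference between the separate, relaxed molecules of the two sides; only the level of the energy changes: the geometries are those of B3LYP-D3(BJ)/def2-SVP. For this step the calculation gives a reaction energy of -44.7 kcal/mol at B3LYP-D3(BJ)/def2-SVP and of -36.6 kcal/mol at B3LYP-D3(BJ)/def2-TZVP; the shift is +8.1 kcal/mol. Over 4,069 counted steps of this class, the shift has a median of +7.6 kcal/mol, eight of ten from +5.0 kcal/mol to +8.9 kcal/mol; among those counted, this step lies inside that span. Given a further step of the class, its reaction energy at B3LYP-D3(BJ)/def2-SVP plus 7.6 kcal/mol stands for the one at B3LYP-D3(BJ)/def2-TZVP, with a margin of 2.6 kcal/mol, as far as that span reaches from the median; such a margin covers the move from one level to the other and says nothing of the error left at the second. This step by the rule: -44.7 kcal/mol plus 7.6 kcal/mol comes to -37.1 kcal/mol; the calculation at B3LYP-D3(BJ)/def2-TZVP has -36.6 kcal/mol, a gap of 0.5 kcal/mol, inside the margin. With the geometries unchanged, a better level, ωB97M-V/def2-TZVP, gives this step a reaction energy of -46.0 kcal/mol.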